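Three bonds are at stake in `O=CCC[C:3](CCC=O)=[O+:1][O-:9].[NH3:8]>>O=CCC[C:3](CCC=O)([O:1][OH:9])[NH2:8]`: C3-N8 and O9-H8 have to be made, and N8-H8 has to be broken.

As drawn, from left to right, this step is an addition of an N-H bond across a carbonyl oxide.

On the left, C3 is the carbonyl carbon of the larger molecule, double-bonded to O1. O1 carries a formal positive charge, and O9, the terminal oxygen, carries a formal negative one. Two identical arms hang on C3, each a chain of two methylene groups ending in an aldehyde. The partner is ammonia, whose nitrogen is N8 and whose hydrogen H8 is the one that changes place.

C3-N8 forms between the carbonyl carbon and the nitrogen of ammonia. C3-O1 drops to a single bond, and the formal charge on O1 is gone. N8-H8 breaks, leaving N8 as an amino group. O9-H8 forms at the terminal oxygen, which loses its formal negative charge. Between C3 and O9 stands O1, and the two new bonds lie at the two ends of that three-atom stretch. H8 crosses from N8 to O9 in the same step. The right side holds one neutral molecule, in which the amino group and a hydroperoxy group share C3, with the former H8 on O9.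

Geometries, harmonic frequencies and energies are all computed at B3LYP-D3(BJ)/def2-SVP in the gas phase; throughout this class two molecules become one; for both reaction energies the reactant side's energy is taken off the product side's: a difference between the separate, relaxed molecules of the two sides; each species counts as an ideal gas at 1 atm, 298.15 K; what is called the entropy term is minus the temperature times the change of entropy: plus where entropy is lost, minus where it is gained.

This step's reaction energy: -44.2 kcal/mol in electronic energy, -29.8 kcal/mol in free energy; the correction is +14.4 kcal/mol.

The entropy term alone comes to +11.5 kcal/mol: the product is one molecule where two moved and turned freely, and that motion is now vibration; beside the entropy term stands +2.9 kcal/mol of zero-point energy and thermal enthalpy.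

Across all classes, over 30,148 computed steps in which two molecules become one (none larger than 28 non-hydrogen atoms), the corrections centre on a median of +18.1 kcal/mol, with four in five between +16.0 kcal/mol and +19.8 kcal/mol; for a step whose class is not counted, that gives the rule by the count of molecules: electronic reaction energy plus 18.1 kcal/mol, margin 2.1 kcal/mol. That count is mostly of cycloadditions, though, and a whole class of any kind can lie outside its margin, often at about 15 kcal/mol.

For the 41 steps counted in this class alone the correction has a median of +15.8 kcal/mol and spans +13.9 kcal/mol to +17.2 kcal/mol in four cases of five; this step lies inside that range.

The class's rule gives a further step's reaction energy in free energy as its electronic reaction energy plus 15.8 kcal/mol, and its margin is 1.9 kcal/mol (how far that range reaches from its median: at least four in five of the counted steps stay within that margin); a margin here is on the correction alone, not on the reaction energy's own accuracy.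

This step by the count of molecules: -26.1 kcal/mol, against -29.8 kcal/mol from the calculation, a gap of 3.7 kcal/mol, outside the count's margin of 2.1 kcal/mol.

The class's rule, worked likewise: -44.2 kcal/mol plus 15.8 kcal/mol gives -28.4 kcal/mol, and that lies 1.4 kcal/mol from the computed -29.8 kcal/mol, inside the class's margin of 1.9 kcal/mol; the nearer estimate is the class's.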